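What happens in this step, and how much does its barrier depend on the kind of calculation behind it?

Start with the drawing and with the groups on and beside its reacting atoms: `COC(=O)[C@:6]12[C@@H](C)[C@H](C)[C@H:4]([CH:2]=[CH:8]1)[O:5][C:9]2=O>>COC(=O)[C:6]1=[CH:8][CH:2]=[CH:4][C@@H](C)[C@@H]1C.O=[C:9]=[O:5]`.

As drawn, from left to right, this step is a retro-Diels-Alder loss of carbon dioxide from the bicyclic adduct of a 2-pyrone and an alkene.

C6 is a bridgehead carbon with no hydrogen: it carries the methyl ester group and is bonded to C8, to C9 and to a ring carbon bearing a methyl group. C4, the other bridgehead, carries one hydrogen and is bonded to O5, to C2 and to a second ring carbon bearing a methyl group. Those two methyl-bearing carbons are bonded to each other and make up one two-atom bridge. The double bond between C2 and C8, each of which carries one hydrogen, makes up another. O5 and C9 make up the third, with C9 a carbonyl carbon bonded to C6. Any two of the bridges, with the two bridgeheads, close a six-membered ring.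

Two bonds break, C6-C9 and C4-O5. O5 and C9 depart with the carbonyl oxygen as carbon dioxide, and O5-C9 rises to a double bond. The carbocycle that remains is a cyclohexadiene: C6-C8 rises to a double bond with the ester group on C6, C2-C4 rises to a double bond with one hydrogen on C4, and C8-C2 drops to a single bond between them.

On geometries from B3LYP-D3(BJ)/def2-SVP throughout: electronic energies in the gas phase, with barriers from the reactant at its lowest located minimum.

This step's barrier is 28.9 kcal/mol at B3LYP-D3(BJ)/def2-SVP and 26.7 kcal/mol at B3LYP-D3(BJ)/def2-TZVP: it moves by -2.2 kcal/mol.

Over 244 steps of the class, computed alike, that change has a median of -2.4 kcal/mol; its middle eight tenths run from -3.0 kcal/mol to -1.9 kcal/mol: this step lies inside that span.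

With the median of the class added, the barrier at B3LYP-D3(BJ)/def2-SVP met the one at B3LYP-D3(BJ)/def2-TZVP within 0.6 kcal/mol in eight of ten or more of the counted steps; the same sum and allowance serve for a next step computed alike.

With nothing added this step's barrier at B3LYP-D3(BJ)/def2-SVP lies 2.2 kcal/mol from the one at B3LYP-D3(BJ)/def2-TZVP; the class's median brings it to 26.5 kcal/mol, which is 0.2 kcal/mol off: within the allowance.

This step belongs to the 244 steps counted. This step's barrier is better taken from ωB97M-V/def2-TZVP, which on the same geometries gives 35.8 kcal/mol.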